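Take `O=[N+]([O-])c1ccc([C:6]([O:7][CH2:4][CH:3]=[CH2:1])=[S:8])cc1>>O=[N+]([O-])c1ccc([C:6](=[O:7])[S:8][CH2:1][CH:3]=[CH2:4])cc1` and look at what sits on the reacting atoms. C6 carries the para-nitrophenyl ring, S8 by a double bond and O7 by a single bond. O7 bears an allyl group: the methylene carbon C4, then C3, which is double-bonded to the methylene end C1.

What must change? S8-C1 forms and O7-C4 breaks. C6-O7 rises to a double bond and S8-C6 drops to a single bond, while C4-C3 rises to a double bond and C3-C1 drops to a single bond.

The step drawn here, read from left to right, is a concerted [3,3] rearrangement of an O-allylic thiono compound to the S-allylic thiolo compound.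

In the calculation, the reacting atoms form a ring of six atoms at the transition state, in a chair.

How high should the climb be? The forecaster reasoned that the sulfur of the thiocarbonyl was large, soft and polarizable, with high-lying lone pairs. It expected the new bond to sulfur to develop early and cheaply. It expected a barrier beneath that of an all-oxygen analogue. It also expected the para-nitrophenyl group to lower the barrier a little further.

And the energy of the step as a whole? The forecaster argued that a weak carbon-sulfur double bond was traded for a strong carbon-oxygen double bond. It judged that this gain should outweigh the exchange of a carbon-oxygen single bond for a weaker carbon-sulfur single bond. It concluded that the step should run clearly downhill.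

Now you need a convention: barriers are counted from the reactant at its lowest located minimum; unless something else is named they are given in electronic energy, in the gas phase, at ωB97M-V/def2-TZVP//B3LYP-D3(BJ)/def2-SVP. For this saddle point the calculation arrives at a barrier of 31.6 kcal/mol in electronic energy above the reactant at its lowest located minimum at ωB97M-V/def2-TZVP//B3LYP-D3(BJ)/def2-SVP in the gas phase. The blind forecast of 25.0 kcal/mol for the barrier in electronic energy above the reactant at its lowest located minimum at ωB97M-V/def2-TZVP//B3LYP-D3(BJ)/def2-SVP in the gas phase was 6.6 kcal/mol too low.

What happens when you leave the bare electronic energy? Add the zero-point term and you have a barrier of 30.2 kcal/mol in electronic energy with zero-point energy above the reactant at its lowest located minimum at ωB97M-V/def2-TZVP//B3LYP-D3(BJ)/def2-SVP in the gas phase. Enthalpy brings a barrier of 29.9 kcal/mol in enthalpy above the reactant at its lowest located minimum at ωB97M-V/def2-TZVP//B3LYP-D3(BJ)/def2-SVP in the gas phase. The harmonic free energy comes to a barrier of 31.1 kcal/mol in free energy (harmonic, 1 atm) above the reactant at its lowest located minimum at ωB97M-V/def2-TZVP//B3LYP-D3(BJ)/def2-SVP in the gas phase. Treat the low modes separately and you reach a barrier of 30.7 kcal/mol in free energy (low modes after Grimme, 1 atm) above the reactant at its lowest located minimum at ωB97M-V/def2-TZVP//B3LYP-D3(BJ)/def2-SVP in the gas phase.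

What about the standard state? For dissolved molecules, it is the fixed concentration at which each species is taken to stand. On that footing you have a barrier of 31.1 kcal/mol in free energy (harmonic, 1 M) above the reactant at its lowest located minimum at ωB97M-V/def2-TZVP//B3LYP-D3(BJ)/def2-SVP in the gas phase. The low-mode treatment then gives a barrier of 30.7 kcal/mol in free energy (low modes after Grimme, 1 M) above the reactant at its lowest located minimum at ωB97M-V/def2-TZVP//B3LYP-D3(BJ)/def2-SVP in the gas phase.

Where does the count start? The path has its own reactant end, and from there you read a barrier of 23.0 kcal/mol in electronic energy above the minimum at the reactant end of the path at ωB97M-V/def2-TZVP//B3LYP-D3(BJ)/def2-SVP in the gas phase.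

Where does the step lead? The calculation finds a -15.9 kcal/mol reaction energy in electronic energy between the minima at the two ends of the path at ωB97M-V/def2-TZVP//B3LYP-D3(BJ)/def2-SVP in the gas phase. It also has a -14.2 kcal/mol reaction energy in electronic energy between the minima at the two ends of the path at B3LYP-D3(BJ)/def2-SVP in the gas phase. Next comes a -12.5 kcal/mol reaction energy in electronic energy between the separate, relaxed molecules of the two sides at ωB97M-V/def2-TZVP//B3LYP-D3(BJ)/def2-SVP in the gas phase. The blind forecast of -18.0 kcal/mol for the reaction energy in electronic energy between the separate, relaxed molecules of the two sides at ωB97M-V/def2-TZVP//B3LYP-D3(BJ)/def2-SVP in the gas phase was 5.5 kcal/mol too low.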